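Student: Which bonds change in this step, and how far does its barrier move between two kinds of calculation?

Tutor: Start with the groups on the reacting atoms in `C[C:6]#[N+:3][N-:2][C:5](C1CCCC1)=[CH2:7]>>C[C:6]1=[N:3][N:2]=[C:5](C2CCCC2)[CH2:7]1`: C6 carries a methyl group, C5 carries a cyclopentyl ring, and C7 is a methylene end with two hydrogens. As drawn, from left to right, this step is a 1,5-electrocyclisation of an N-vinyl nitrile imine. Now follow the chain of the reactant from one end to the other. C6 is joined to N3 by a triple bond. N3 carries a formal positive charge and is joined to N2, which carries a formal negative charge. N2 is joined by a single bond to C5, and C5 is joined by a double bond to C7. The atoms C6, N3, N2, C5 and C7 thus make an open chain, and its two ends, C6 and C7, are not bonded to each other. The methyl group and the cyclopentyl ring stand outside this chain as side groups.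

The change joins those two ends: C6-C7 forms as a new bond. In the same step, C6-N3 drops from a triple to a double bond, C5-C7 drops to a single bond, and N2-C5 rises to a double bond. The product `C[C:6]1=[N:3][N:2]=[C:5](C2CCCC2)[CH2:7]1` is a five-membered ring with no formal charges. In it C6 bears its methyl group and the double bond to N3, C5 bears its cyclopentyl ring and the double bond to N2, and C7 is a ring methylene bonded to both. The geometries come from B3LYP-D3(BJ)/def2-SVP; the barriers, electronic energies in the gas phase, count from the reactant at its lowest located minimum. -3.2 kcal/mol: by so much this step's barrier moves from B3LYP-D3(BJ)/def2-SVP, 17.9 kcal/mol, to ωB97M-V/def2-TZVP, 14.7 kcal/mol. That move has a median of -3.4 kcal/mol in its class (100 steps computed alike) and runs from -4.6 kcal/mol to -2.9 kcal/mol in eight of ten: this step lies inside that span. The barrier at B3LYP-D3(BJ)/def2-SVP with the class's median added came within 1.2 kcal/mol of the barrier at ωB97M-V/def2-TZVP in eight of ten or more of these steps: allow for as much on a next step of the class. For this step too the sum came within the allowance: 14.5 kcal/mol, 0.2 kcal/mol from its barrier at ωB97M-V/def2-TZVP; without the median added the miss is 3.2 kcal/mol; this step is itself among the 100 steps counted.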